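`O1[CH2:9][C@H:3]1/[CH:7]=[NH+:1]\[CH2-:8]`

Two bonds carry this step: C9-C8 forms and C9-C3 breaks. The starting material is `O1[CH2:9][C@H:3]1/[CH:7]=[NH+:1]\[CH2-:8]`, an epoxide whose ring carbon C3 holds a side chain. In that chain C7 is drawn with a double bond to the positively charged N1, and N1 is joined to the methylene carbon C8, which bears the negative charge. C9 is the methylene carbon of the three-membered ring, bonded to the ring oxygen and to C3.

In the product `O1[CH2:9][CH2:8][NH:1][CH:7]=[CH:3]1` the oxygen still holds both C9 and C3. C9 is now bonded to C8, so a six-membered ring has been made out of the epoxide and the side chain. As drawn, both formal charges are gone, N1 is a plain amine nitrogen, C7-N1 drops to a single bond, and C3-C7 rises to a double bond. In effect a ring carbon is handed from one carbon neighbour to the charged end of the chain, while the oxygen keeps its grip on it.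

The saddle point and the minima on both sides were optimised at B3LYP-D3(BJ)/def2-SVP, and every other level is a single point on those geometries. For someone planning around such a rearrangement, the questions are practical ones. How high is the barrier for moving C9 across? How far does that number differ when these structures are evaluated at another level? What does the dispersion term contribute?

A convention comes before any number: energies are given in electronic energy at B3LYP-D3(BJ)/def2-SVP in the gas phase, unless something else is named, and a barrier is counted from the minimum at the reactant end of the path.

The dispersion term is taken up at the start: at B3LYP-D3(BJ)/def2-SVP, in electronic energy, the D3(BJ) dispersion term moves the barrier, counted from the minimum at the reactant end of the path, by 0.4 kcal/mol, which counts as about the same. Next come the two levels with another basis set. According to the calculation, going from B3LYP-D3(BJ)/def2-SVP to M06-2X/def2-TZVP//B3LYP-D3(BJ)/def2-SVP, in electronic energy in the gas phase, raises the barrier, counted from the minimum at the reactant end of the path, by 2.2 kcal/mol. For the remaining level, going from B3LYP-D3(BJ)/def2-SVP to ωB97M-V/def2-TZVP//B3LYP-D3(BJ)/def2-SVP, in electronic energy in the gas phase, raises the barrier, counted from the minimum at the reactant end of the path, by 1.4 kcal/mol.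

Now the barriers themselves, in that order of levels. At the geometry's own level the step has a barrier of 31.9 kcal/mol in electronic energy above the minimum at the reactant end of the path at B3LYP-D3(BJ)/def2-SVP in the gas phase. With the dispersion term left out, on the same geometries, the step has a barrier of 32.2 kcal/mol in electronic energy above the minimum at the reactant end of the path at B3LYP/def2-SVP//B3LYP-D3(BJ)/def2-SVP in the gas phase. Next comes a barrier of 34.0 kcal/mol in electronic energy above the minimum at the reactant end of the path at M06-2X/def2-TZVP//B3LYP-D3(BJ)/def2-SVP in the gas phase. The remaining value is a barrier of 33.3 kcal/mol in electronic energy above the minimum at the reactant end of the path at ωB97M-V/def2-TZVP//B3LYP-D3(BJ)/def2-SVP in the gas phase.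

What does the ring enlargement return in energy? The computed answer at the geometry's own level is a reaction energy of -52.9 kcal/mol in electronic energy between the minima at the two ends of the path at B3LYP-D3(BJ)/def2-SVP in the gas phase. With the dispersion term left out, on the same geometries, there is a reaction energy of -52.0 kcal/mol in electronic energy between the minima at the two ends of the path at B3LYP/def2-SVP//B3LYP-D3(BJ)/def2-SVP in the gas phase. Then there is a reaction energy of -54.0 kcal/mol in electronic energy between the minima at the two ends of the path at M06-2X/def2-TZVP//B3LYP-D3(BJ)/def2-SVP in the gas phase. The series closes with a reaction energy of -56.5 kcal/mol in electronic energy between the minima at the two ends of the path at ωB97M-V/def2-TZVP//B3LYP-D3(BJ)/def2-SVP in the gas phase.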